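The bonds to be made and broken are named by the atom labels of the reaction as drawn: `[BH3-:3][NH3+:8].COC(C/[CH:9]=[N:1]/C)OC>>[BH2:3][NH2:8].COC(C[CH2:9][NH:1]C)OC`. As drawn, from left to right, this step is a transfer of two hydrogens from an amine borane to an imine. Two bonds form, H8-N1 and H3-C9, and two break, H8-N8 and B3-H3. On the left stands `[BH3-:3][NH3+:8]`, in which boron atom B3 is joined to nitrogen atom N8. B3 carries three hydrogens, one of them H3, and a formal negative charge; N8 carries three hydrogens, one of them H8, and a formal positive charge. Its partner is `C/[N:1]=[CH:9]/CC(OC)OC`, with a double bond between carbon C9 and nitrogen N1. C9 carries one hydrogen and a methylene group that leads on to a carbon bearing two methoxy groups; N1 carries a methyl group and no hydrogen. On the right stand two molecules. In `[BH2:3][NH2:8]`, B3 and N8 hold two hydrogens each, and neither atom has a formal charge. The other molecule is the secondary amine `C[NH:1][CH2:9]CC(OC)OC`, where C9-N1 drops to a single bond. H3, taken from the formally negative boron, is now bound to C9, which has become a methylene carbon. H8, taken from the formally positive nitrogen, is now bound to N1, the amine nitrogen that still carries its methyl group. The class is one in which two molecules become two others; energies, geometries and harmonic frequencies alike come from B3LYP-D3(BJ)/def2-SVP, gas phase; a reaction energy here is the product side's energy less the reactant side's, taken between the separate, relaxed molecules of the two sides; 298.15 K, every species an ideal gas at 1 atm. In electronic energy the reaction energy is -29.8 kcal/mol, in free energy -26.8 kcal/mol: this step's correction comes to +3.0 kcal/mol. By itself the entropy term is +1.1 kcal/mol: no molecule is gained or lost, so little free motion is traded for vibration or back; zero-point energy and thermal enthalpy make up the other +1.9 kcal/mol of the correction. Whatever the class, over 2,071 computed steps in which two molecules become two others, the largest with 23 non-hydrogen atoms, the median correction is +1.9 kcal/mol, four in five from +0.1 kcal/mol to +3.7 kcal/mol; so a step of no known class is estimated by its electronic reaction energy plus 1.9 kcal/mol, with 1.8 kcal/mol as the margin. A step run backwards has the opposite correction, though, so that estimate holds only for steps like those counted. Within the class, over 127 counted steps, the correction has its median at +1.8 kcal/mol; +1.1 kcal/mol to +2.8 kcal/mol holds four of five; this step's own correction lies over that range. For a further step of the class: add 1.8 kcal/mol to its electronic reaction energy to obtain the one in free energy; margin 1.0 kcal/mol, as far as that range reaches from the median; a margin here is on the correction alone, not on the reaction energy's own accuracy. For this step the count of molecules alone leads to -27.9 kcal/mol, the calculation to -26.8 kcal/mol: a gap of 1.1 kcal/mol, inside the count's margin of 1.8 kcal/mol. By the class's rule the estimate is -29.8 kcal/mol plus 1.8 kcal/mol, or -28.0 kcal/mol: a gap of 1.2 kcal/mol to the computed -26.8 kcal/mol, outside that rule's margin of 1.0 kcal/mol; here the coarser rule comes nearer.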